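`FC(F)(F)[C:9]1=[CH:7][CH2:6][N:4]=[N:5][CH2:8]1`

Two ring bonds have to go in this step: C6-N4 breaks and C8-N5 breaks. The reactant `FC(F)(F)[C:9]1=[CH:7][CH2:6][N:4]=[N:5][CH2:8]1` is a six-membered ring in which N4 and N5 are joined by a double bond, each nitrogen carries a methylene carbon, and the two methylene carbons are linked through C7 and C9, drawn with a double bond between them. C9 bears the trifluoromethyl group. When the two bonds to nitrogen are lost, N5-N4 rises to a triple bond and the fragment leaves as `N#N`. In the carbon chain that remains, C6-C7 rises to a double bond, C9-C8 rises to a double bond, and C7-C9 drops to a single bond, which leaves the open-chain product `C=CC(=C)C(F)(F)F`. One molecule goes in and two come out.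

How high does the saddle point of this fragmentation stand above the ring? And how does the answer depend on the kind of energy in which it is quoted? A convention is needed at this point: unless something else is named, an energy here is an electronic energy at ωB97M-V/def2-TZVP on geometries from B3LYP-D3(BJ)/def2-SVP in the gas phase, and a barrier is counted from the reactant at its lowest located minimum.

On that footing the calculation finds a barrier of 12.6 kcal/mol in electronic energy above the reactant at its lowest located minimum at ωB97M-V/def2-TZVP//B3LYP-D3(BJ)/def2-SVP in the gas phase.

What happens to this starting value as further contributions are brought in one at a time? For the ring considered here, going from electronic energy to electronic energy with zero-point energy at B3LYP-D3(BJ)/def2-SVP in the gas phase lowers the barrier, counted from the reactant at its lowest located minimum, by 1.8 kcal/mol. The corresponding figure for the ring opening is a barrier of 10.8 kcal/mol in electronic energy with zero-point energy above the reactant at its lowest located minimum at ωB97M-V/def2-TZVP//B3LYP-D3(BJ)/def2-SVP in the gas phase.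

At the following stage, going from electronic energy to enthalpy at B3LYP-D3(BJ)/def2-SVP in the gas phase lowers the barrier, counted from the reactant at its lowest located minimum, by 1.6 kcal/mol. The saddle point then carries a barrier of 11.0 kcal/mol in enthalpy above the reactant at its lowest located minimum at ωB97M-V/def2-TZVP//B3LYP-D3(BJ)/def2-SVP in the gas phase.

Next in the sequence, the computed result is a barrier of 10.5 kcal/mol in free energy (harmonic, 1 atm) above the reactant at its lowest located minimum at ωB97M-V/def2-TZVP//B3LYP-D3(BJ)/def2-SVP in the gas phase.

What becomes of this value when the softest vibrations are handled differently? In the treatment after Grimme, the entropy of each vibration is placed between that of a harmonic oscillator and that of a free rotor, moving toward the rotor as the vibration gets softer, while zero-point energy and enthalpy remain harmonic. For the present ring, going from electronic energy to free energy (low modes after Grimme, 1 atm) at B3LYP-D3(BJ)/def2-SVP in the gas phase lowers the barrier, counted from the reactant at its lowest located minimum, by 2.0 kcal/mol. Quoted in this way, the fragmentation has a barrier of 10.7 kcal/mol in free energy (low modes after Grimme, 1 atm) above the reactant at its lowest located minimum at ωB97M-V/def2-TZVP//B3LYP-D3(BJ)/def2-SVP in the gas phase.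

The remaining choice is the standard state. For the first of the two treatments the step shows a barrier of 10.5 kcal/mol in free energy (harmonic, 1 M) above the reactant at its lowest located minimum at ωB97M-V/def2-TZVP//B3LYP-D3(BJ)/def2-SVP in the gas phase. For the second the same saddle point has a barrier of 10.7 kcal/mol in free energy (low modes after Grimme, 1 M) above the reactant at its lowest located minimum at ωB97M-V/def2-TZVP//B3LYP-D3(BJ)/def2-SVP in the gas phase.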